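The bonds to make and break carry their atom labels in this drawing: `C[S@@:1]([C@@H:3](C#N)[CH3:7])=[O:2]>>N#C[CH:3]=[CH2:7].C[S:1][OH:2]`. The step drawn here, read from left to right, is a sulfoxide syn elimination. H7-O2 forms, while H7-C7 and C3-S1 break. The reactant is a sulfoxide in which S1 carries O2, a methyl group and C3. C3 bears a cyano group, one hydrogen and the methyl carbon C7, and H7 is one of the three hydrogens on C7. S1 and C3 are both stereocentres as drawn. C7-C3 rises to a double bond in acrylonitrile, `[CH2:7]=[CH:3]C#N`, with the cyano group on C3 and C7 as a methylene end. S1-O2 drops to a single bond in the second product, methanesulfenic acid, `C[S:1][OH:2]`. At the saddle point the reacting atoms S1, O2, H7, C7 and C3 form a ring of five atoms. Every structure stays as optimised in the gas phase; a solvent model changes the energy alone; barriers are told in electronic energy, at B3LYP-D3(BJ)/def2-SVP; a barrier is counted from the reactant at its lowest located minimum. This step's barrier stands at 19.3 kcal/mol in the gas phase and at 20.6 kcal/mol in a conductor-like polarizable continuum model of toluene, a shift of +1.3 kcal/mol with the change of medium. Looking at all 106 counted steps of this class, the median shift of the barrier is +1.1 kcal/mol; eight of ten lie between +0.4 kcal/mol and +1.6 kcal/mol; this step belongs to those counted and lies within that span. With a further step of the class in view, the class's rule gives that step's barrier in the conductor-like model of toluene as the one in the gas phase plus 1.1 kcal/mol; the margin on that is 0.7 kcal/mol, the farthest that the span runs from its median; what the margin covers is the shift's spread among the counted steps, not a model's error; more than half of the median shift is margin here (0.7 kcal/mol of 1.1 kcal/mol): the direction carries to a further step, the size much less so. Worked through for this step, 19.3 kcal/mol plus 1.1 kcal/mol equals 20.4 kcal/mol; the barrier computed in the conductor-like model of toluene is 20.6 kcal/mol, so that 0.2 kcal/mol lies between the two, inside the margin; without the 1.1 kcal/mol of the rule the gap is 1.3 kcal/mol. On the same geometries the more reliable ωB97M-V/def2-TZVP gives this step a gas-phase barrier of 33.3 kcal/mol.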